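`O=C1CC[N+:9](=[CH2:5])[N-:6]1.CC(C)[C:1]#[CH:7]`

C5-C1 and N6-C7 are the two bonds that have to be made in `O=C1CC[N+:9](=[CH2:5])[N-:6]1.CC(C)[C:1]#[CH:7]>>CC(C)[C:1]1=[CH:7][N:6]2C(=O)CC[N:9]2[CH2:5]1`. C5-N9 is drawn double on the left and single on the right, and C1-C7 is drawn triple on the left and double on the right.

The step drawn here, read from left to right, is a 1,3-dipolar cycloaddition of an azomethine imine to an alkyne.

Now the atoms. The left-hand molecule is a five-membered ring that holds a carbonyl group, two methylene groups and two nitrogens bonded to each other. N9 carries the positive formal charge and the methylene carbon C5 outside the ring. N6 carries the negative formal charge and stands next to the carbonyl carbon. The other molecule is a terminal alkyne: C1 bears the isopropyl group and C7 bears the hydrogen. The drawing pairs C5 with C1 and N6 with C7, so a new ring closes through C5, C1, C7, N6 and N9. The isopropyl group stays on C1, the hydrogen stays on C7, and the carbonyl group is drawn alike on both sides. In the product structure neither nitrogen carries a formal charge.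

Distances, energies and the place of the transition state lie outside the drawing, and a sceptic takes them from the calculation alone. Terms come next: energies are given in electronic energy at B3LYP-D3(BJ)/def2-SVP in the gas phase and a barrier is counted from the complex of the two partners, unless something else is named. Likewise, bond orders are Wiberg bond orders in the IAO basis and charges are IAO charges.

What distances separate C5 from C1 and N6 from C7 on the way? The point at 38% of the stretch of the path in which the bonds change has an electronic energy at B3LYP-D3(BJ)/def2-SVP in the gas phase of 13.8 kcal/mol above the complex of the two partners, with 2.20 Å for C5-C1 (bond order 0.33), 2.25 Å for N6-C7 (0.27). Where does the transition state lie? 38% of the stretch of the path in which the bonds change lies before the transition state. How high is the climb to it? The calculation finds a barrier of 13.8 kcal/mol in electronic energy above the complex of the two partners at B3LYP-D3(BJ)/def2-SVP in the gas phase. Beside it stands a barrier of 16.6 kcal/mol in electronic energy above the complex of the two partners at ωB97M-V/def2-TZVP//B3LYP-D3(BJ)/def2-SVP in the gas phase.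

How far have the forming bonds C5-C1 and N6-C7 moved at that transition state? At the transition state the two forming bonds stand, on average, at 29% of their change in bond order; under 40% counts as early and over 60% as late, so it is early; the per cent of the stretch measures something else, the place on the way. Along the path the bonds change in one stage.

N9 and C5 stay bonded on both sides of the drawing, as do C1 and C7. And how long are C5-C1 and N6-C7 at a point beyond the top of the climb? The point at 96% of the stretch of the path in which the bonds change has an electronic energy at B3LYP-D3(BJ)/def2-SVP in the gas phase of 33.5 kcal/mol below the complex of the two partners, with 1.55 Å for C5-C1 (bond order 0.97), 1.54 Å for N6-C7 (0.97). The path goes on beyond the point at 96% of that stretch: the energy there is still 20.0 kcal/mol above the minimum at the product end of the path. The step comes out with a -53.5 kcal/mol reaction energy in electronic energy between the minima at the two ends of the path at B3LYP-D3(BJ)/def2-SVP in the gas phase.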